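In `c1coc([C:8]([CH2:5][CH2:3][CH:2]=[CH2:7])=[CH2:4])c1>>c1coc([C:8](=[CH2:5])[CH2:4][CH2:7][CH:2]=[CH2:3])c1` the bond to be made is C7-C4 and the bond to be broken is C3-C5. The step drawn here, read from left to right, is a Cope rearrangement. The reactant, `C=CCCC(=C)c1ccco1`, is a furan ring carrying, on the carbon next to the ring oxygen, an open chain of six carbons with a double bond at each end. Along that chain the atoms run C4, C8, C5, C3, C2, C7. C4 is a terminal methylene, double-bonded to C8. C8 bears the furan ring, and its three neighbours are C4, C5 and the furan carbon. C5 and C3 are the two methylene groups in the middle of the chain, joined by the single bond C3-C5. C2 bears one hydrogen and is double-bonded to the terminal methylene C7. No bond of the furan ring is among those that change. In the product, `C=CCCC(=C)c1ccco1`, the new bond C7-C4 joins two methylene groups, and these now form the middle of the chain. C3-C5 is lost, which leaves C3 and C5 as terminal methylene groups. C5-C8 rises to a double bond, and C2-C3 rises to a double bond. C8-C4 drops to a single bond, and C7-C2 drops to a single bond. C8 now holds the furan ring and the double bond to C5, and C2 holds its one hydrogen and the double bond to C3. Written with the labels removed, the product is the structure of the reactant again. At the saddle point the six atoms C4, C8, C5, C3, C2 and C7 form a ring, a chair. Both barriers are electronic energies in the gas phase, counted from the reactant at its lowest located minimum, on geometries from B3LYP-D3(BJ)/def2-SVP. From B3LYP-D3(BJ)/def2-SVP to B3LYP-D3(BJ)/def2-TZVP this step's barrier goes from 28.6 kcal/mol to 30.2 kcal/mol: by +1.6 kcal/mol. The 506 steps of its class computed alike show -0.3 kcal/mol in the median for that change, eight of ten between -1.0 kcal/mol and +0.7 kcal/mol: this step lies over the upper end of that span. Between B3LYP-D3(BJ)/def2-SVP and B3LYP-D3(BJ)/def2-TZVP the class's median move is small, -0.3 kcal/mol: on a next step of this class computed alike it is the allowance that counts: 1.0 kcal/mol around the barrier at B3LYP-D3(BJ)/def2-SVP with the median added, as in eight of ten or more of these steps. For this step the sum did not come within the allowance: 28.3 kcal/mol, 1.9 kcal/mol from its barrier at B3LYP-D3(BJ)/def2-TZVP.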